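In `CO[B:6](OC)[C@@H:7]1[CH:3]=[CH:1][C:4](C2CC2)=[CH:5]1>>CO[B:6](OC)[C@H:3]1[CH:7]=[CH:5][C:4](C2CC2)=[CH:1]1` the bond to be made is B6-C3 and the bond to be broken is B6-C7. As drawn, from left to right, this step is a [1,5]-sigmatropic shift of a boryl group around a cyclopentadiene ring. The two sides of this step are mirror images of one molecule, which a drawing without stereo marks does not show: the step is degenerate. The reactant has a five-membered ring of carbon atoms with two double bonds in it, one joining C3 and C1, the other joining C4 and C5. C7 is the one saturated carbon of that ring, bonded to C3 and to C5, and it bears a hydrogen atom and the boron atom B6. B6 has three neighbours: C7 and the oxygen atoms of two methoxy groups. C3 is a ring neighbour of C7 and bears one hydrogen atom, as do C1 and C5. C4 lies between C1 and C5 and bears a cyclopropyl group. In the product, C3 is the saturated ring carbon, bearing B6 beside its hydrogen atom, and C7 bears one hydrogen atom and no boron. C7-C5 rises to a double bond, and C1-C4 rises to a double bond. C3-C1 drops to a single bond, and C4-C5 drops to a single bond. The geometries come from B3LYP-D3(BJ)/def2-SVP; the barriers, electronic energies in the gas phase, count from the reactant at its lowest located minimum. The barrier of this step: 14.6 kcal/mol at B3LYP-D3(BJ)/def2-SVP; 15.0 kcal/mol at ωB97M-V/def2-TZVP; the move, +0.4 kcal/mol. Computed alike, 92 steps of its class show a median move of -0.7 kcal/mol; the middle eight tenths reach from -2.2 kcal/mol to +0.2 kcal/mol: this step lies over the upper end of that span. The allowance is larger than the size of the class's median move, -0.7 kcal/mol, and carries more weight; the barrier at ωB97M-V/def2-TZVP of a next step computed alike is estimated by its barrier at B3LYP-D3(BJ)/def2-SVP with the class's median added, give or take 1.5 kcal/mol: it held in eight of ten or more of these steps. If nothing is added, this step's barrier at B3LYP-D3(BJ)/def2-SVP is 0.4 kcal/mol off the one at ωB97M-V/def2-TZVP; with the median added the sum reads 13.9 kcal/mol and misses by 1.1 kcal/mol: within the allowance; here the barrier at B3LYP-D3(BJ)/def2-SVP taken as it is lies nearer than the sum; the allowance is the longer of the span's two sides from the median, so a step beyond the end nearer the median can still lie within the allowance. The 92 steps counted include this step.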